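Notes to self on one cycloaddition, forecast against calculation. The forecaster had the two drawn structures, the list of bonds that change, the level and the medium. It had no number from the calculation. The whole reaction is `CC(=O)O[C:7]([CH:3]=[CH2:4])=[CH2:2].O=C[C:6](Br)=[CH2:1]>>CC(=O)O[C:7]1=[CH:3][CH2:4][C@@:6](Br)(C=O)[CH2:1][CH2:2]1`. For naming, partner A is `[CH2:4]=[CH:3][C:7](=[CH2:2])OC(C)=O`, which bears C2, C3, C4 and C7, and partner B is `[CH2:1]=[C:6](Br)C=O`, which bears C1 and C6. Reading the drawing: C7 carries the acetoxy group and is joined to both C2 and C3, and C3 is joined to C4. C6 carries the bromine and the formyl group, and C1 is a bare methylene end. C4-C6 forms and C2-C1 forms, which closes a cyclohexene. In the drawn product C3-C7 rises to a double bond, while C7-C2, C4-C3 and C6-C1 drop to single bonds. The reacting atoms make a ring of six atoms at the saddle point, with the shape given as exo and the formyl group s-cis to the C6-C1 double bond.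

Now the forecast. The forecaster reasoned that the ester oxygen on C7 pushes electron density mainly onto C2. It thought that the two groups on C6 leave C1 as the reactive end of the other double bond. The forecaster expected the contact between C2 and C1 to be the tighter one at the saddle point, since it would join the two atoms with the largest orbital coefficients and both are plain methylene carbons. The contact between C4 and C6 was expected to stay much longer, because C6 would have to carry bromine and formyl into a quaternary centre. On the barrier, the forecaster argued that the pairing of these two partners should help, but that bringing two free molecules into one would add an entropic cost to the free energy. The forecaster judged that the exo arrangement would give up a small benefit as well. With long forming bonds and a ring still open, the forecaster expected an early transition state.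

On to the calculation, geometry to begin with. The optimised saddle point has a single imaginary frequency of 490i cm-1, and the path has a single stage. The methylene-to-methylene contact shows up as C2-C1 measuring 1.97 Å at the transition state. For that distance, the forecast of 2.10 Å for C2-C1 came out 0.13 Å too long, which counts as a hit. The other contact appears as C4-C6 measuring 2.79 Å. The forecast of 2.65 Å for C4-C6 came out 0.14 Å too short, which counts as a hit. For reference, both end at the same value: C4-C6 measuring 1.54 Å at the product end of the path and C2-C1 measuring 1.54 Å.

How does the imaginary mode divide between the two? In the vibration, C2-C1 makes up 91% of the stretching of the two forming bonds in the imaginary mode.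

Next question: how far have the bonds come? A word on definitions: the charges are IAO charges and the bond orders are of Wiberg's kind, in the IAO basis, at B3LYP-D3(BJ)/def2-SVP. By that measure C2-C1 stands at 51% of its change in bond order at the transition state, and C4-C6 stands at 15% of its change in bond order. The bonds inside the two partners can be read the same way: the saddle point has C7-C2 with a bond order of 1.38 and C6-C1 with a bond order of 1.41. On the far side of partner A I note C4-C3 with a bond order of 1.66 and C3-C7 with a bond order of 1.27. The single index for evenness is a synchronicity of 0.47 at the transition state. Averaged, the two forming bonds have made 33% of their change in bond order on average at the transition state. Where the saddle point sits on the path: the blind forecast that the transition state would be early holds: the transition state is early.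

Orbitals, for the record of which pairing counts: the gap from the HOMO of partner B to the LUMO of partner A at B3LYP-D3(BJ)/def2-SVP, 6.3 eV, is larger than the gap from the HOMO of partner A to the LUMO of partner B at B3LYP-D3(BJ)/def2-SVP, 4.1 eV.

Energies come last. Convention for these notes: what follows is free energy (low modes after Grimme, 1 atm) at ωB97M-V/def2-TZVP on geometries from B3LYP-D3(BJ)/def2-SVP in the gas phase wherever nothing else is named, with each barrier counted from the separated molecules. The split of the electronic barrier into parts is worth keeping: the 16.6 kcal/mol of electronic energy to distort partner A, the 10.0 kcal/mol of electronic energy to distort partner B and the electronic interaction energy of -19.9 kcal/mol between them add up to the barrier of 6.7 kcal/mol in electronic energy above the separated molecules at B3LYP-D3(BJ)/def2-SVP in the gas phase. The continuum models are a side check. In the polar medium, going from the gas phase to the SMD (solvation model based on density) continuum model of acetonitrile at B3LYP-D3(BJ)/def2-SVP, in electronic energy, moves the barrier, counted from the separated molecules, by 0.3 kcal/mol, which counts as about the same. In the other medium, going from the gas phase to the SMD (solvation model based on density) continuum model of toluene at B3LYP-D3(BJ)/def2-SVP, in electronic energy, moves the barrier, counted from the separated molecules, by 0.0 kcal/mol, which counts as about the same. The product side gives a reaction energy of -31.7 kcal/mol in free energy (low modes after Grimme, 1 atm) between the separate, relaxed molecules of the two sides at ωB97M-V/def2-TZVP//B3LYP-D3(BJ)/def2-SVP in the gas phase. The functionals on the small basis sets can be noted one at a time. One of them gives a barrier in free energy (low modes after Grimme, 1 atm) above the separated molecules at B3LYP-D3(BJ)/def2-SVP in the gas phase that comes to 22.5 kcal/mol. Another gives a barrier in free energy (low modes after Grimme, 1 atm) above the separated molecules at PBE0-D3(BJ)/def2-SVP//B3LYP-D3(BJ)/def2-SVP in the gas phase that comes to 20.8 kcal/mol. With a triple-zeta basis I have a barrier in free energy (low modes after Grimme, 1 atm) above the separated molecules at ωB97X-D/def2-TZVP//B3LYP-D3(BJ)/def2-SVP in the gas phase that comes to 30.3 kcal/mol. The number to keep is a barrier in free energy (low modes after Grimme, 1 atm) above the separated molecules at ωB97M-V/def2-TZVP//B3LYP-D3(BJ)/def2-SVP in the gas phase that comes to 30.7 kcal/mol. Against that value, the blind forecast of 22.0 kcal/mol for the barrier in free energy (low modes after Grimme, 1 atm) above the separated molecules at ωB97M-V/def2-TZVP//B3LYP-D3(BJ)/def2-SVP in the gas phase came out 8.7 kcal/mol too low.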